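How long are the two changing bonds at the transition state of this step, and how high is its barrier? I write the step down: `N(C(=O)Nc1ccc2C[N:1](CC)CCc2c1C(N)=O)c1ccc(Cl)cc1.[CH3:5][Br:3]>>CC[N@@+:1]1([CH3:5])CCc2c(ccc(NC(=O)Nc3ccc(Cl)cc3)c2C(N)=O)C1.[Br-:3]`. As drawn, the step is a displacement of halide from an alkyl halide by a tertiary amine.

I read the labels. N1 is the ring nitrogen of the substrate. I count three carbon neighbours on it: the ethyl group and two ring carbons. It bears no hydrogen. C5 is the methyl carbon of the bromomethane, and Br3 is its one heavy neighbour. Two bonds change. N1-C5 forms. C5-Br3 breaks. In the product N1 has four carbon neighbours and a formal positive charge, and Br3 stands alone as bromide. The urea, the primary amide and the chlorine sit on the aromatic rings. None of them is bonded to N1 or C5.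

Now the lengths. I need a reference for each bond. For the bond that breaks, I take C5-Br3 measuring 1.94 Å at the start of the path. For the bond that forms, I take N1-C5 measuring 1.49 Å at the path's product end. What do the two look like at the transition state? The calculation has 1.95 Å for N1-C5 and 2.45 Å for C5-Br3 at the transition state.

How far has each bond changed? Here GFN2-xTB yielded charges and Wiberg bond orders. The computed structure shows an N1-C5 bond order of 0.38 at the transition state and a C5-Br3 bond order of 0.57.

Which partner gives electrons? I check each one. The substrate has given up charge at the transition state, and the bromomethane has taken up charge at the transition state. The electrons go from the substrate to the bromomethane.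

One question remains, the energy. The scale is gas-phase electronic energy, from the separated molecules, where nothing else is named. Both energies and geometries were computed with a neural network potential named OrbMol v2. For this step I write down a barrier of 23.5 kcal/mol. A single initial conformer underlies the barrier. The potential approximates ωB97M-V with def2-TZVPD.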